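Look at the two structures with me, the way the forecaster did. The forecaster thought at once of a shift of one carbon between two neighbouring atoms. Here is the step as drawn: `CC[N:1](C)[O:3][CH:6](C)C>>CC[N+:1](C)([O-:3])[CH:6](C)C`. In the reactant `CC[N:1](C)[O:3][CH:6](C)C` the isopropyl carbon C6 hangs on the oxygen O3, and O3 is bonded to the nitrogen N1, which also carries an ethyl and a methyl group. In the product `CC[N+:1](C)([O-:3])[CH:6](C)C` the same carbon hangs on N1, the nitrogen bears a formal positive charge and the oxygen a formal negative one. What has to happen? C6-N1 forms and C6-O3 breaks, and nothing else in the skeleton is touched.

How did the reasoning go from there? The forecaster reasoned that a neutral molecule turning into one with a formal charge pair should cost energy. It reasoned that this cost would push the transition state toward the product side. The forecaster pictured C6 bridging nitrogen and oxygen, and it thought that a carbon flanked by two methyl groups could carry a share of positive charge there. The forecaster judged that a shift of this kind across the nitrogen-oxygen bond should be costly in itself, and it expected the energy cost of the reaction to come on top. For the geometry, the forecaster expected two stretched partial bonds from C6 of like length, with the carbon expected to sit closer to its destination than to its origin.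

Now to the calculation, beginning with geometry. Where does C6 start and where does it end? The optimised minima have C6-O3 at 1.43 Å at the reactant end of the path and C6-N1 at 1.55 Å at the product end of the path. At the saddle point you find, for the new bond, C6-N1 at 1.90 Å at the transition state. On that distance, the forecast of 2.00 Å for C6-N1 was 0.10 Å too long, which counts as a hit. And the bond to oxygen? The same structure has C6-O3 at 1.97 Å. The forecast of 1.95 Å for C6-O3 was 0.02 Å too short, which counts as a hit.

Is this really the saddle point of the shift? It carries a single imaginary frequency of 755i cm-1. In that motion, of the stretching of the two forming and breaking bonds in the imaginary mode, C6-N1 makes up 50%. As for the course of the whole path, along the path the bonds change in one stage.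

Next you need a price, and for that a convention. Throughout what follows, the level is ωB97M-V/def2-TZVP//B3LYP-D3(BJ)/def2-SVP in the gas phase and the energies are given in electronic energy, unless something else is named; a barrier is counted from the minimum at the reactant end of the path. The step itself has a 17.3 kcal/mol reaction energy in electronic energy between the minima at the two ends of the path at ωB97M-V/def2-TZVP//B3LYP-D3(BJ)/def2-SVP in the gas phase. How high is the climb to the bridged structure? You can check it with three functionals on one geometry: with the saddle point and the minima on both sides kept as optimised at B3LYP-D3(BJ)/def2-SVP, the barrier in electronic energy above the minimum at the reactant end of the path in the gas phase comes to 73.2 kcal/mol at B3LYP-D3(BJ)/def2-SVP, 74.7 kcal/mol at M06-2X/def2-TZVP and 72.2 kcal/mol at ωB97M-V/def2-TZVP. Concerning the height, the blind forecast of 48.0 kcal/mol for the barrier in electronic energy above the minimum at the reactant end of the path at ωB97M-V/def2-TZVP//B3LYP-D3(BJ)/def2-SVP in the gas phase was 24.2 kcal/mol too low.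

What remains is the look of the transition state, and that asks for bond orders and charges. A word on definitions: the charges are IAO charges and the bond orders are of Wiberg's kind, in the IAO basis, at B3LYP-D3(BJ)/def2-SVP. The bridging carbon shows a bond order of 0.43 for C6-N1 at the transition state and a bond order of 0.35 for C6-O3. Set against the end points, C6-N1 stands at 48% of its change in bond order, and C6-O3 stands at 67% of its change in bond order. The calculation also reports a synchronicity of 0.84 at the transition state.

Where does the charge go? On the oxygen you have a charge of -0.35 e on O3 at the reactant end of the path and then a charge of -0.63 e on O3 at the transition state. The nitrogen has a charge of -0.10 e on N1 at the reactant end of the path and a charge of 0.03 e on N1 at the transition state. For the migrating carbon the values are a charge of 0.12 e on C6 at the reactant end of the path and a charge of 0.14 e on C6 at the transition state.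

One question is left: how far along the path does the saddle point stand? Here on average the two forming and breaking bonds stand at 58% of their change in bond order. With respect to its position, the blind forecast that the transition state would be late does not hold: the transition state is central.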